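How high a hurdle separates the two sides of this step? `C1COCc2c(N3CCN(CC3)CN3[CH2:8]C(=O)N4[C@H](C3=O)CCC4)cccc2O1.O=C1c2c(C([N:9]1[O:1])=O)cccc2>>c12c(cccc1N1CCN(CN3C([C@H]4N(C([CH:8]3)=O)CCC4)=O)CC1)OCCOC2.[OH:1][N:9]1C(=O)c2ccccc2C1=O`

Read it the way you read any scheme on the board. On the left stand the substrate and the phthalimide oxyl. H8 sits on C8 on the left and on O1 on the right, so H8-O1 forms and C8-H8 breaks. Read left to right, the step is a hydrogen atom transfer to the phthalimide N-oxyl radical.

Now look at what surrounds the reacting atoms. The substrate holds a six-membered ring with two carbonyl groups and two nitrogens. C8 is a member of that ring, with a carbonyl carbon on one side and a ring nitrogen on the other. That nitrogen also bears a methylene group, which links it to the rest of the molecule. C8 carries a second hydrogen, which stays in place on the right. In the phthalimide oxyl, O1 sits on N9, and N9 stands between two carbonyl groups.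

Two things are open before any energy comes in. How long are the bonds to H8 in the transition state? And what becomes of N9-O1, which is drawn as a single line on both sides?

The bond being given up appears as C8-H8 measuring 1.10 Å at the path's start. The calculation places the hydrogen between its two partners with H8-O1 at 1.26 Å and C8-H8 at 1.30 Å at the saddle. The bond being made appears as H8-O1 measuring 0.98 Å at the product end of the path. The nitrogen-oxygen link appears as N9-O1 measuring 1.25 Å at the reactant end of the path, N9-O1 measuring 1.33 Å at the saddle point and N9-O1 measuring 1.37 Å at the end of the path.

With the geometry read, the zero is the two partners' complex, with gas-phase electronic energy. Both geometries and energies were computed with OrbMol v2, which is a neural network potential. The potential imitates ωB97M-V/def2-TZVPD. A small network taught on like steps at the potential's target DFT level corrected each electronic energy. How high, then, is the hurdle? The calculation gives a barrier that comes to 23.9 kcal/mol. And where does the step finish? The step as drawn comes with a reaction energy of 6.5 kcal/mol from the first minimum to the last, with the products together as one complex. Just one starting conformer and arrangement of the partners was followed. Zero-point energy is left out of the electronic energies, while a hydrogen moves in this step.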